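How far along its path does the saddle point of this step lie, and does the step go with the others of its class?

Good question, so let us take it slowly. Begin at the reactant end of the path, before any bond has started to change, with the reaction as drawn: `O=[N+]([O-])c1ccc(-[c:2]2[o:9][c:8](=O)[s:4][n:7]2)s1>>O=[C:8]=[O:9].O=[N+]([O-])c1ccc([C:2]#[N+:7][S-:4])s1`. The step drawn here, read from left to right, is a loss of carbon dioxide from a 1,3,4-oxathiazol-2-one to a nitrile sulfide.

The reactant, `O=[c:8]1[o:9][c:2](-c2ccc([N+](=O)[O-])s2)[n:7][s:4]1`, holds two five-membered rings joined by one bond. Now walk round the ring that reacts, atom by atom. C2 is a carbon, double-bonded to the ring nitrogen N7 and single-bonded to the ring oxygen O9. O9 links C2 to C8. C8 is the carbonyl carbon: it bears an oxygen outside the ring, and it is also bonded to the ring sulfur S4. S4 is bonded to N7, and that brings us back round to C2.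

Next, look at what sits on these atoms. C2 bears the thiophene ring, attached through a carbon next to the thiophene sulfur. The other carbon next to that sulfur bears a nitro group. C8 bears its carbonyl oxygen. O9, S4 and N7 carry no substituent at all.

Now the bonds. Two bonds break: C2-O9 and S4-C8. Breaking both takes the ring apart into two molecules. Each of the two joins an atom of the leaving set to an atom of the staying set: O9 to C2, and C8 to S4.

The leaving set is C8, O9 and the carbonyl oxygen, and these three atoms make up the carbon dioxide, `O=[C:8]=[O:9]`. C8-O9, a single bond in the ring, rises to a double bond there. The staying set is C2, N7 and S4, a chain of three atoms on the thiophene, and this is the nitrile sulfide, `O=[N+]([O-])c1ccc([C:2]#[N+:7][S-:4])s1`. C2-N7 is drawn double in the ring and triple in this product. N7 carries a formal positive charge and S4 a formal negative charge, and the nitro group stands on the thiophene as it did in the reactant.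

At B3LYP-D3(BJ)/def2-SVP in the gas phase: electronic energies, counted from the minimum at the reactant end of the path; a bond's progress is the share made of its change in Wiberg bond order between the path's two ends. The step has a barrier of 35.3 kcal/mol and a reaction energy of +7.6 kcal/mol. The saddle point in numbers: C2-O9 2.01 Å (bond order 0.29) and S4-C8 2.25 Å (bond order 0.49). The 237 steps of its class, computed alike, have a median of 62% for how far the two breaking bonds have come at the saddle point, and eight of ten lie between 61% and 63%; here it is 63% on the mean: this step lies at the upper edge of that span, within a point of its end. Halved at the median of their reaction energies, +8.3 kcal/mol, these steps show a median of 62% at the saddle points of the less uphill half and of 62% in the other half: within a point of each other: in this class the two halves do not part; this step is of the less uphill half. Its class beside two others computed alike, in the order of their median reaction energies; each gives that median and the median of how far the bonds have come at the saddle points: 207 steps of the kind an addition of a singlet carbene to an alkyne (a cyclopropene forms): -55.8 kcal/mol, 27%; 375 steps of the kind a Diels-Alder reaction of a 2-pyrone with an alkyne: -32.2 kcal/mol, 33%; this step's own class, 237 steps: +8.3 kcal/mol, 62%. Of every 100 steps of this step's class 100 have the bond in C2-O9's place further along at the saddle point, 0 the one in S4-C8's place, and in 0 the two are level or no call can be made; in this step C2-O9 is the further along. Within one point of the median of this step's class: there lie eight of ten or more of its steps, and so much a next step of the class has to allow for. With the geometries unchanged, a better level, ωB97M-V/def2-TZVP, gives this step a barrier of 44.5 kcal/mol and a reaction energy of +18.9 kcal/mol. At ωB97M-V/def2-TZVP the median reaction energy for this step's class would be about +17 kcal/mol in place of +8.3 kcal/mol.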